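The reaction as drawn is `CC[C:7]#[N+:6][CH-:3]/[CH:8]=[CH:1]/C>>CC[C:7]1=[N:6][CH:3]=[CH:8][C@@H:1]1C`. An ethyl group sits on C7 and a methyl group on C1, and C3, C8 and C1 each carry one hydrogen. As drawn, from left to right, this step is a 1,5-electrocyclisation of a C-vinyl nitrile ylide. The reactant `C/[CH:1]=[CH:8]/[CH-:3][N+:6]#[C:7]CC` is an open chain that bears a positive formal charge on N6 and a negative one on C3; N6 is triple-bonded to C7, and C3 is attached to the double bond between C8 and C1. The new bond C7-C1 forms, joining the ethyl-bearing carbon to the methyl-bearing carbon. C3-C8 rises to a double bond and C8-C1 drops to a single bond, while the triple bond between carbon and nitrogen becomes a double bond. The product `CC[C:7]1=[N:6][CH:3]=[CH:8][C@@H:1]1C` is a neutral five-membered ring with one nitrogen, and C1 is now a stereocentre. Geometries from B3LYP-D3(BJ)/def2-SVP; on them electronic energies in the gas phase, barriers from the reactant at its lowest located minimum. This step's barrier is 12.9 kcal/mol at B3LYP-D3(BJ)/def2-SVP and 12.1 kcal/mol at B3LYP-D3(BJ)/def2-TZVP: it moves by -0.8 kcal/mol. The 145 steps of its class computed alike show -0.6 kcal/mol in the median for that change, eight of ten between -1.0 kcal/mol and -0.4 kcal/mol: this step lies inside that span. What carries over to a next step computed alike is the barrier at B3LYP-D3(BJ)/def2-SVP plus the class's median, with an allowance of 0.4 kcal/mol, as an estimate of the barrier at B3LYP-D3(BJ)/def2-TZVP: among the steps counted the allowance covered eight of ten or more. With nothing added this step's barriers at B3LYP-D3(BJ)/def2-SVP and at B3LYP-D3(BJ)/def2-TZVP lie 0.8 kcal/mol apart; after the median is added the sum, 12.3 kcal/mol, stands 0.2 kcal/mol away, within the allowance. This step is itself among the 145 steps counted.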